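A: Start with the drawing, `O=[C:3](O)[O:5]N[C:1](=O)[NH2:2]`. C1 is a carbonyl carbon that carries the amino nitrogen N2 on one side and a central nitrogen on the other. That central nitrogen is bonded to O5, and O5 is bonded to C3, a carbonyl carbon that also holds a hydroxyl group.

B: And the products?

A: `[NH2:2][C:3](=O)O` and `O=[C:1]1N[O:5]1`. N2 ends up on C3, and O5 ends up on C1. Four bonds are involved: C3-N2 forms, C1-O5 forms, C3-O5 breaks, C1-N2 breaks. The reacting atoms C1, N2, C3 and O5 make a ring of four atoms at the transition state. In the second product C1, the central nitrogen and O5 make a ring of three atoms.

B: What would one expect from the drawing alone?

A: A forecaster who saw only the structures expected the amino nitrogen to add to the carbonate carbon at the outset. The forecaster reasoned that C1-N2 would lengthen soon afterwards, since C1 could be held by the central nitrogen. It thought that closing C1-O5 would be the hardest motion and would come at the end. The forecaster pictured two stages, an amino transfer and then a ring closure. The forecaster argued that a small-ring product should make the step costly and that the transition state should therefore be late. It expected a high barrier for a four-centre exchange with no outside help.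

B: Then let us walk the path. Conventions before numbers.

A: For the energies, the level is B3LYP-D3(BJ)/def2-SVP in the gas phase and the energies are given in electronic energy, unless something else is named; a barrier is counted from the minimum at the reactant end of the path. For the bonds, by bond order is meant the Wiberg bond order in the IAO basis.

B: Where do the four reacting atoms stand at the start of the stretch?

A: The calculation gives a point there: 1% into the stretch of the path in which the bonds change, the electronic energy at B3LYP-D3(BJ)/def2-SVP in the gas phase stands at 26.5 kcal/mol above the minimum at the reactant end of the path; C3-N2 is 2.25 Å long (bond order 0.08), C1-O5 is 2.25 Å long (0.02), C3-O5 is 1.38 Å long (0.96), C1-N2 is 1.38 Å long (1.12).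

B: Next I would look at the top. Where is it?

A: By the calculation, the transition state lies at 58% of the stretch of the path in which the bonds change. On its position: the blind forecast that the transition state would be late does not hold: judged by how far the bond changes have come, the transition state is central.

B: How high is it?

A: The calculation gives a barrier of 71.4 kcal/mol in electronic energy above the minimum at the reactant end of the path at B3LYP-D3(BJ)/def2-SVP in the gas phase. On the same geometry it gives a barrier of 69.4 kcal/mol in electronic energy above the minimum at the reactant end of the path at ωB97M-V/def2-TZVP//B3LYP-D3(BJ)/def2-SVP in the gas phase.

B: And the estimate made from the structures?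

A: On the height, the blind forecast of 55.0 kcal/mol for the barrier in electronic energy above the minimum at the reactant end of the path at B3LYP-D3(BJ)/def2-SVP in the gas phase came out 16.4 kcal/mol too low.

B: Now the sequence. Do the two bonds at C3 and the two bonds at C1 change as one group?

A: The calculation separates the two carbons: along the path C3-N2 changes before C1-O5, and along the path C1-N2 lags behind C3-O5.

B: Can you pin each bond to a place on the path?

A: At C3, C3-N2 is half changed at 35% of the stretch of the path in which the bonds change, and C3-O5 is half changed at 38% of that stretch. At C1, C1-O5 is half changed at 66% of that stretch, and C1-N2 is half changed at 68% of that stretch.

B: The pair at C1 was the one the forecaster ranked.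

A: On that pair, the blind forecast that C1-N2 would change before C1-O5 along the path stays open: the calculation does not settle it.

B: Does the path split into parts?

A: On its shape, the forecast that the path would run in two stages does not hold: the path has a single stage.

B: Finish at the product end. What is there to look at in the three-membered ring and in the departing carbamic acid?

A: At the end of the stretch the calculation gives this arrangement: 99% into the stretch of the path in which the bonds change, the electronic energy at B3LYP-D3(BJ)/def2-SVP in the gas phase stands at 46.8 kcal/mol above the minimum at the reactant end of the path; C3-N2 is 1.38 Å long (bond order 1.10), C1-O5 is 1.33 Å long (1.01), C3-O5 is 2.56 Å long (0.01), C1-N2 is 2.23 Å long (0.11).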